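`C[Si:5](C)(C)[N:6]1CCC[C:4]1=[O:3]>>C[Si:5](C)(C)[O:3][C:4]1=[N:6]CCC1`

`C[Si:5](C)(C)[N:6]1CC[C@H](C=O)[C:4]1=[O:3]>>C[Si:5](C)(C)[O:3][C:4]1=[N:6]CC[C@@H]1C=O`

Each of the two reactions drawn here, read from left to right, is a 1,3-shift of a silyl group from nitrogen to oxygen.

What stays the same in both reactions is the core: a five-membered lactam ring of four carbons and one nitrogen, with a trimethylsilyl group on the ring nitrogen N6. The silicon of that group is Si5. Ring carbon C4 is bonded to N6 and carries the carbonyl oxygen O3. The hydrogen member is the plain silylated lactam, with three methylene groups completing the ring. The formyl member carries one change: on the ring carbon bonded directly to C4, a formyl group replaces a hydrogen. The formyl group therefore stands next to C4, and its ring carbon forms and breaks no bond in the drawing. The same bonds change in both members. Si5-O3 forms and Si5-N6 breaks. The C4-O3 bond drops to a single bond, and N6-C4 rises to a double bond. The products are cyclic silyl imidates, with the ring still closed and the three methyl groups still on silicon. In the product of the formyl member, the formyl group stays on its ring carbon beside C4.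

No lower barrier is named where the two lie within 1.0 kcal/mol; the barriers are told in electronic energy, all of them at B3LYP-D3(BJ)/def2-SVP; either member's barrier starts from the reactant at its lowest located minimum; one set of geometries, from the gas phase, serves both media.

The hydrogen member comes to a barrier of 27.6 kcal/mol in the gas phase, the formyl member to one of 29.2 kcal/mol; the hydrogen member's is the lower by 1.6 kcal/mol.

For the hydrogen member the barrier in a conductor-like polarizable continuum model of acetonitrile is 29.2 kcal/mol, for the formyl member it is 30.3 kcal/mol; the hydrogen member's is the lower by 1.1 kcal/mol.

The change from the gas phase to the conductor-like model of acetonitrile moves the hydrogen member's barrier by +1.6 kcal/mol and the formyl member's by +1.1 kcal/mol; with its sign, as the formyl member's barrier less the hydrogen member's, the gap reads +1.6 kcal/mol and then +1.1 kcal/mol: a move of 0.5 kcal/mol.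

Across 244 counted pairs of 171 reactions in this class, a single barrier moves by a median of 0.8 kcal/mol, the gap of a pair by a median of 0.2 kcal/mol, signs left aside; eight of ten gaps keep within 0.5 kcal/mol; the order that is called in the gas phase, in 162 pairs, stands in the conductor-like model of acetonitrile in 152, is turned round in none and is too close to call in 10; this pair is among those counted.

With a further pair of the class in view, the gap in the conductor-like model of acetonitrile is usually found within 0.5 kcal/mol of the gap in the gas phase; a barrier by itself moves by 0.8 kcal/mol in the median, at least twice as far as a gap (0.2 kcal/mol); these numbers leave aside how near the continuum model comes to the truth.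

With 0.5 kcal/mol, the move of this pair's gap lies within the 0.5 kcal/mol that eight of ten keep; the hydrogen member has the lower barrier in the gas phase and in the conductor-like model of acetonitrile alike: the order holds.

How often such an estimate holds was counted on some computed cases of the class; for further cases it may hold less often.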